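Reading the groups off the drawing, `C[C:9](=[CH2:5])[C:7](C)=[N+:3]=[N-:8]>>C[C:9]1=[C:7](C)[N:3]=[N:8][CH2:5]1`, C9 and C7 each carry a methyl group, C5 is a bare methylene end, and N8 is the terminal atom of the diazo group. As drawn, from left to right, this step is a 1,5-electrocyclisation of a vinyldiazo compound to a 3H-pyrazole. On the left stands one open chain, with the methylene end and the terminal nitrogen at its two extremes. As drawn, N3 carries a formal plus charge and N8 a formal minus charge. On the right stands one molecule with no formal charges, built on a ring of five atoms: three carbons and two nitrogens. The one new bond is C5-N8, which closes the ring. C5-C9 drops to a single bond, C9-C7 rises to a double bond, and C7-N3 drops to a single bond. No connection is gone: each pair of atoms bonded on the left is still bonded on the right. The class is one in which one molecule becomes another; both reaction energies are taken between the reactant and the product, each at its lowest located minimum, the reactant side's energy being taken off the product side's; energies, geometries and harmonic frequencies alike come from B3LYP-D3(BJ)/def2-SVP, gas phase; each species counts as an ideal gas at 1 atm, 298.15 K. For this step the calculation gives a reaction energy of -9.3 kcal/mol in electronic energy and of -7.9 kcal/mol in free energy: its correction is +1.4 kcal/mol. The number of molecules stays the same, so translation and nearly all rotation carry over: the entropy term alone comes to +1.1 kcal/mol; zero-point energy and thermal enthalpy make up the other +0.3 kcal/mol of the correction. Whatever the class, over 14,077 computed steps in which one molecule becomes another, the largest with 26 non-hydrogen atoms, 0.0 kcal/mol is the median correction, and from -1.7 kcal/mol to +2.8 kcal/mol lie four in five; for a step whose class is not counted, that gives: the electronic reaction energy as it stands, margin 2.8 kcal/mol. For the 97 steps counted in this class alone the correction has a median of +1.8 kcal/mol and spans +1.0 kcal/mol to +2.4 kcal/mol in four cases of five; the step told here stands inside that range. For a further step of the class: add 1.8 kcal/mol to its electronic reaction energy to obtain the one in free energy; margin 0.8 kcal/mol, that range's farthest reach from its median; neither margin says how accurate a reaction energy is at this level: each measures the spread of the correction. This step by the coarser rule: -9.3 kcal/mol unchanged, against -7.9 kcal/mol from the calculation, a gap of 1.4 kcal/mol, inside that rule's margin of 2.8 kcal/mol. By the class's rule the estimate is -9.3 kcal/mol plus 1.8 kcal/mol, or -7.5 kcal/mol: a gap of 0.4 kcal/mol to the computed -7.9 kcal/mol, inside that rule's margin of 0.8 kcal/mol; on this step the class's rule is the closer of the two. This step's electronic reaction energy is better taken from ωB97M-V/def2-TZVP, which on the same geometries gives -16.3 kcal/mol.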